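What does the drawing settle before any calculation? The reaction as drawn is `N#Cc1ccc(/[CH:6]=[CH:4]/[CH2:3][Si:8](F)(F)F)cc1>>N#Cc1ccc([C@@H:6]([CH:4]=[CH2:3])[Si:8](F)(F)F)cc1`. On the left, Si8 with its three fluorines sits on the methylene C3. C3 is joined to C4, which is doubly bonded to C6, and C6 carries the benzene ring with the cyano group at the opposite ring position. On the right, Si8 sits on C6, which holds the ring, one hydrogen, Si8 and C4, and C3 is a terminal methylene end.

As drawn, from left to right, this step is a 1,3-silyl shift of an allylsilane.

The drawing also names the bonds that have to change. Si8-C6 forms, and Si8-C3 breaks. C3-C4 rises to a double bond, and C4-C6 drops to a single bond. One molecule goes in and one comes out.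

What the drawing leaves open is a matter of numbers. How high is the saddle point between these two structures? From which minimum is that height counted? Does it stay put when the method changes, or when a medium surrounds the molecule? And where does the step end in energy?

A height needs its terms stated first. Unless something else is named, an energy here is an electronic energy at ωB97M-V/def2-TZVP on geometries from B3LYP-D3(BJ)/def2-SVP in the gas phase, and a barrier is counted from the reactant at its lowest located minimum. For the step as drawn, the calculation finds a barrier above the reactant at its lowest located minimum, in electronic energy at ωB97M-V/def2-TZVP//B3LYP-D3(BJ)/def2-SVP in the gas phase that comes to 47.2 kcal/mol.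

The next thing to check is the zero: the minimum at the reactant end of the path is a starting point of its own. The same saddle point then has a barrier above the minimum at the reactant end of the path, in electronic energy at ωB97M-V/def2-TZVP//B3LYP-D3(BJ)/def2-SVP in the gas phase that comes to 47.0 kcal/mol.

Is the height tied to one method? Here one set of structures, the saddle point and the minima on both sides as optimised at B3LYP-D3(BJ)/def2-SVP, gives a barrier in electronic energy above the reactant at its lowest located minimum in the gas phase of 46.9 kcal/mol at B3LYP-D3(BJ)/def2-SVP, 50.3 kcal/mol at B3LYP/6-31G(d), 46.3 kcal/mol at M06-2X/6-311+G(d,p), 47.2 kcal/mol at ωB97X-D/def2-SVP and 47.2 kcal/mol at ωB97M-V/def2-TZVP. Each replacement can be held against the method that built the geometries. From B3LYP-D3(BJ)/def2-SVP to B3LYP/6-31G(d)//B3LYP-D3(BJ)/def2-SVP the barrier, counted from the reactant at its lowest located minimum, rises by 3.4 kcal/mol; both barriers are in electronic energy in the gas phase. Then comes the second comparison, where from B3LYP-D3(BJ)/def2-SVP to M06-2X/6-311+G(d,p)//B3LYP-D3(BJ)/def2-SVP the barrier, counted from the reactant at its lowest located minimum, moves by 0.6 kcal/mol, which counts as about the same; both barriers are in electronic energy in the gas phase. And in the third, from B3LYP-D3(BJ)/def2-SVP to ωB97X-D/def2-SVP//B3LYP-D3(BJ)/def2-SVP the barrier, counted from the reactant at its lowest located minimum, moves by 0.3 kcal/mol, which counts as about the same; both barriers are in electronic energy in the gas phase.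

Last comes the surrounding medium, with two continuum models for each of two solvents. Going from the gas phase to a conductor-like polarizable continuum model of acetonitrile at B3LYP-D3(BJ)/def2-SVP, in electronic energy, lowers the barrier, counted from the reactant at its lowest located minimum, by 2.0 kcal/mol. Next to it, going from the gas phase to the SMD (solvation model based on density) continuum model of acetonitrile at B3LYP-D3(BJ)/def2-SVP, in electronic energy, lowers the barrier, counted from the reactant at its lowest located minimum, by 2.1 kcal/mol. Toluene comes next: going from the gas phase to a conductor-like polarizable continuum model of toluene at B3LYP-D3(BJ)/def2-SVP, in electronic energy, lowers the barrier, counted from the reactant at its lowest located minimum, by 1.1 kcal/mol. With the other model of toluene, going from the gas phase to the SMD (solvation model based on density) continuum model of toluene at B3LYP-D3(BJ)/def2-SVP, in electronic energy, moves the barrier, counted from the reactant at its lowest located minimum, by 0.4 kcal/mol, which counts as about the same.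

That leaves the far end of the path. The path has a reaction energy between the minima at the two ends of the path, in electronic energy at B3LYP-D3(BJ)/def2-SVP in the gas phase that comes to 6.2 kcal/mol. The step carries a reaction energy between the minima at the two ends of the path, in electronic energy at ωB97M-V/def2-TZVP//B3LYP-D3(BJ)/def2-SVP in the gas phase that comes to 5.4 kcal/mol.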